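`COc1ccccc1[S@@+:2]([CH2-:8])[CH2:6][CH3:5]`

Which groups sit on the reacting atoms? Sulfur S2 bears a formal positive charge and three groups: a phenyl ring with a methoxy group on the ring carbon next to the point of attachment, an ethyl group bound through C6, and a methylene carbon, C8, with a formal negative charge. C5 is the methyl end of the ethyl group, and H5 is one of its three hydrogens. The step as drawn is `COc1ccccc1[S@@+:2]([CH2-:8])[CH2:6][CH3:5]>>COc1ccccc1[S:2][CH3:8].[CH2:6]=[CH2:5]`.

As drawn, from left to right, this step is an alpha',beta elimination of a free sulfonium ylide over five centres, the ylide carbon taking the beta hydrogen, giving an alkene and a sulfide.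

Which atoms are the five centres? They are C8, S2, C6, C5 and H5, with C8 and C6 both bound to S2.

Which bonds change? H5-C8 forms and H5-C5 breaks. C6-S2 breaks, and C5-C6 rises to a double bond.

What is new in the products? In the sulfide `COc1ccccc1[S:2][CH3:8]`, C8 is a methyl carbon with the former H5 as its third hydrogen, and S2 is formally neutral with two groups. The alkene `[CH2:6]=[CH2:5]` has C5 and C6 as its two methylene ends.

The class here is one where one molecule passes through the saddle point; the barriers stand above the reactant at its lowest located minimum, and B3LYP-D3(BJ)/def2-SVP, gas phase, supplied energies, geometries and harmonic frequencies. Vibrations keep half a quantum each even at absolute zero: the zero-point energy; its change on the way to the saddle point goes into the barrier. For this step the calculation gives 12.5 kcal/mol in electronic energy and 9.9 kcal/mol with zero-point energy: its correction is -2.6 kcal/mol. A median correction of -2.2 kcal/mol comes from 62 counted steps of the class; the range -2.4 kcal/mol to -1.9 kcal/mol covers four of five; the step told here lies under that range. On a further step of the class take 2.2 kcal/mol off the electronic barrier and keep a margin of 0.3 kcal/mol: that held in at least four of five counted steps. Checked on this step itself: 10.3 kcal/mol from the rule, 9.9 kcal/mol from the calculation, a distance of 0.4 kcal/mol, outside the margin. B3LYP-D3(BJ)/def2-SVP puts this step's electronic barrier too low: on the same geometries ωB97M-V/def2-TZVP gives 21.5 kcal/mol.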